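Which bonds have to be made and broken, by atom label, in `C[C:9]([CH:5]=[CH2:8])=[CH2:4].C[C:1](c1ccccc1)=[S:2]>>C[C:9]1=[CH:5][CH2:8][S:2][C@@:1](C)(c2ccccc2)[CH2:4]1`? As drawn, from left to right, this step is a hetero-Diels-Alder reaction of a diene with a thiocarbonyl compound. On the left stand two separate molecules. The diene `[CH2:8]=[CH:5][C:9](=[CH2:4])C` is a chain of four carbons, C4, C9, C5 and C8, drawn with double bonds C4-C9 and C5-C8 and a single bond C9-C5 between its two inner carbons. The thiocarbonyl compound `C[C:1](=[S:2])c1ccccc1` has a carbon-sulfur double bond, C1-S2. Two bonds form: C4-C1 joins one methylene end of the diene to the thiocarbonyl carbon, and C8-S2 joins the other methylene end to sulfur. No bond breaks outright in the drawing. C1-S2 drops to a single bond. C4-C9 drops to a single bond, as does C5-C8, while C9-C5 rises to a double bond. On the right stands one molecule, the product `C[C:9]1=[CH:5][CH2:8][S:2][C@@:1](C)(c2ccccc2)[CH2:4]1`, with a six-membered ring of five carbons and one sulfur, in the order C1, C4, C9, C5, C8, S2. C9 carries a methyl group and C5 a hydrogen. C1 carries a methyl group and a phenyl group, and the product is drawn with one configuration at this carbon. One set of geometries, optimised at B3LYP-D3(BJ)/def2-SVP, serves both levels; each reaction energy is taken between the separate, relaxed molecules of the two sides; all energies are electronic energies in the gas phase. This step's reaction energy is -23.8 kcal/mol at B3LYP/def2-SVP and -35.3 kcal/mol at B3LYP-D3(BJ)/def2-SVP, a shift of -11.5 kcal/mol. Within the class, over 160 counted steps, the median shift is -11.5 kcal/mol, with eight of ten between -14.2 kcal/mol and -7.9 kcal/mol; this step is among those counted and lies inside that span. Given a further step of the class, the estimate of the reaction energy at B3LYP-D3(BJ)/def2-SVP is the value at B3LYP/def2-SVP less 11.5 kcal/mol, allowing 3.6 kcal/mol, that span's farthest reach from its median; the margin is on the shift between the two levels alone, not on how accurate either level is. On this step -23.8 kcal/mol less 11.5 kcal/mol gives -35.3 kcal/mol, which is the value computed at B3LYP-D3(BJ)/def2-SVP to the tenth; taken over unchanged, the value at B3LYP/def2-SVP would lie 11.5 kcal/mol from the one at B3LYP-D3(BJ)/def2-SVP.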